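Question: for the rearrangement `COC(=O)O[C:4]([CH2:1][CH2:6][CH:3]=[CH2:9])=[CH2:8]>>COC(=O)O[C:4](=[CH2:1])[CH2:8][CH2:9][CH:3]=[CH2:6]`, how high is the barrier, how long are the two changing sigma bonds at the saddle point, and where along the path does that saddle point lie?

On seeing the structures, the forecaster thought of a shift along a chain of six carbons, running from C8 through C4, C1, C6 and C3 to C9. The drawn structures show what has to happen. C6-C1 breaks in the middle of the chain. C9-C8 forms between its two ends. C3-C6 rises to a double bond, and C1-C4 rises to a double bond. C9-C3 drops to a single bond, and C4-C8 drops to a single bond. Reactant and product are the same compound, `C=CCCC(=C)OC(=O)OC`, with the carbonate oxygen attached to C4 on both sides.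

The forecaster reasoned that a reaction leading back to the same compound would have no driving force. It reasoned that the transition state should therefore lie at the midpoint of the path, with the breaking and the forming bond expected to be close to each other in length. The forecaster argued that the oxygen on C4 would feed electron density into the chain and would make the cyclic transition state more compact than that of the unsubstituted parent. It thought that the same substituent should take something off the parent's barrier, since the double bond between C4 and C8 was thought to give up its pi bonding more willingly. The breaking bond was expected to be the longer of the two by a small margin, because the forecaster mistakenly pictured the substituent on that bond's side, when in fact C4, which carries it, lies next to the breaking and the forming bond alike.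

Now the calculation. At the saddle point the reacting atoms form a ring of six atoms in a chair shape, and the path runs in one stage. The vibrational analysis of this structure has a single imaginary frequency of 584i cm-1. The bond that closes the new end of the chain comes first: the optimised saddle point has C9-C8 at 2.02 Å at the transition state, and the forecast of 1.98 Å for C9-C8 came out 0.04 Å too short, which counts as a hit. The bond in the middle of the chain starts from C6-C1 at 1.54 Å at the reactant end of the path. At the saddle point the same structure shows C6-C1 at 2.02 Å at the transition state, and the forecast of 2.02 Å for C6-C1 came out exactly right, which counts as a hit.

The next question is how far the bonding has changed there. A convention is needed for this: charges are IAO charges and bond orders are Wiberg bond orders in the IAO basis, at B3LYP-D3(BJ)/def2-SVP. By this measure C9-C8 stands at 52% of its change in bond order at the transition state, and C6-C1 stands at 48% of its change in bond order. The four bonds that only change their order can be read beside them. One pair carries a C3-C6 bond order of 1.42 and a C9-C3 bond order of 1.42. The pair at the substituted carbon carries a C1-C4 bond order of 1.38 and a C4-C8 bond order of 1.38. The whole set of changes has a synchronicity of 0.96 at the transition state. On the position of the saddle point along the path, the blind forecast that the transition state would be central holds: this is a central transition state.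

What remains is the energy, and here too a convention comes first: energies are given in electronic energy at ωB97X-D/def2-TZVP//B3LYP-D3(BJ)/def2-SVP in the gas phase, unless something else is named, and a barrier is counted from the minimum at the reactant end of the path. Between the two ends of the path the calculation finds a reaction energy of 0.8 kcal/mol in electronic energy between the minima at the two ends of the path at ωB97X-D/def2-TZVP//B3LYP-D3(BJ)/def2-SVP in the gas phase. The geometry level itself yields a barrier of 32.6 kcal/mol in electronic energy above the minimum at the reactant end of the path at B3LYP-D3(BJ)/def2-SVP in the gas phase. As for the medium, going from the gas phase to the SMD (solvation model based on density) continuum model of acetonitrile at B3LYP-D3(BJ)/def2-SVP, in electronic energy, moves the barrier, counted from the reactant at its lowest located minimum, by 0.1 kcal/mol, which counts as about the same. The climb to the chair comes out as a barrier of 37.8 kcal/mol in electronic energy above the minimum at the reactant end of the path at ωB97X-D/def2-TZVP//B3LYP-D3(BJ)/def2-SVP in the gas phase. The blind forecast of 30.0 kcal/mol for the barrier in electronic energy above the minimum at the reactant end of the path at ωB97X-D/def2-TZVP//B3LYP-D3(BJ)/def2-SVP in the gas phase came out 7.8 kcal/mol too low.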